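Read the structures first, as drawn: `Fc1ccc([N:9]=[N+:6]=[N-:1])cc1.CS(=O)(=O)/[CH:3]=[CH:4]/C>>CS(=O)(=O)[C@H:3]1[N:9](c2ccc(F)cc2)[N:6]=[N:1][C@@H:4]1C`. N9 carries the fluorophenyl ring, and N1 stands at the free end of the azide chain, with N6 between them. C3 carries the methylsulfonyl group, C4 carries a methyl group, and C3 and C4 share a double bond. Two bonds must form, N9-C3 and N1-C4. The product holds a ring of five atoms: C3, N9, N6, N1 and C4. C3-C4 drops to a single bond, and N9-N6 drops to a single bond.

The step drawn here, read from left to right, is a 1,3-dipolar cycloaddition of an azide to an alkene.

What should such a step cost, judged from the drawing alone? The forecaster reasoned that the methylsulfonyl group would make the alkene electron-poor and leave C4 as its electrophilic end. The forecaster mistook N1 for the nucleophilic end, which in an azide is the substituted nitrogen, here N9, and judged on that premise that the pairing was matched and should ease the climb. It thought that the substituted alkene and the loss of conjugation between ring and azide would give part of that back. The forecaster assumed that the bending of the dipole and the loss of the alkene pi bond would add to the cost. And where should the step end? The forecaster reasoned that two pi bonds would give way to two sigma bonds. It expected the new ring to take back some of that gain, but it still judged that the step would run downhill.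

Before any number can mean anything, its terms have to be fixed. Unless the sentence names something else, read every energy as electronic energy at ωB97M-V/def2-TZVP on geometries from B3LYP-D3(BJ)/def2-SVP in the gas phase and every barrier as measured from the separated molecules.

How high is the saddle point on those terms? The calculation arrives at a barrier that comes to 17.9 kcal/mol in electronic energy above the separated molecules at ωB97M-V/def2-TZVP//B3LYP-D3(BJ)/def2-SVP in the gas phase. The blind forecast of 19.0 kcal/mol for the barrier in electronic energy above the separated molecules at ωB97M-V/def2-TZVP//B3LYP-D3(BJ)/def2-SVP in the gas phase came out 1.1 kcal/mol too high, which counts as a hit.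

Is that one figure all there is to ask for? The same structures can be handed to other methods. Keeping the structures of the saddle point and of the minima on both sides as B3LYP-D3(BJ)/def2-SVP gave them, the barrier in electronic energy above the separated molecules in the gas phase is 9.6 kcal/mol at B3LYP-D3(BJ)/def2-SVP, 15.7 kcal/mol at M06-2X/6-311+G(d,p), 14.4 kcal/mol at M06-2X/6-31G(d), 9.4 kcal/mol at PBE0-D3(BJ)/def2-SVP and 17.9 kcal/mol at ωB97M-V/def2-TZVP.

How far does each method stand from the one that supplied the geometries? Set against B3LYP-D3(BJ)/def2-SVP, M06-2X/6-311+G(d,p)//B3LYP-D3(BJ)/def2-SVP raises the barrier, counted from the separated molecules, by 6.1 kcal/mol; both barriers are in electronic energy in the gas phase. Next, set against B3LYP-D3(BJ)/def2-SVP, M06-2X/6-31G(d)//B3LYP-D3(BJ)/def2-SVP raises the barrier, counted from the separated molecules, by 4.8 kcal/mol; both barriers are in electronic energy in the gas phase. Set against B3LYP-D3(BJ)/def2-SVP, PBE0-D3(BJ)/def2-SVP//B3LYP-D3(BJ)/def2-SVP moves the barrier, counted from the separated molecules, by 0.2 kcal/mol: the two values count as about the same; both barriers are in electronic energy in the gas phase.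

And what of the surroundings, which have been left out so far? Two continuum models were tried for each of two solvents. At B3LYP-D3(BJ)/def2-SVP, in electronic energy, a conductor-like polarizable continuum model of toluene in place of the gas phase raises the barrier, counted from the separated molecules, by 1.4 kcal/mol. Beside it stands the second model of that solvent: at B3LYP-D3(BJ)/def2-SVP, in electronic energy, the SMD (solvation model based on density) continuum model of toluene in place of the gas phase moves the barrier, counted from the separated molecules, by 0.3 kcal/mol: the two values count as about the same. The other solvent comes next. At B3LYP-D3(BJ)/def2-SVP, in electronic energy, a conductor-like polarizable continuum model of acetonitrile in place of the gas phase raises the barrier, counted from the separated molecules, by 2.3 kcal/mol. Finally, at B3LYP-D3(BJ)/def2-SVP, in electronic energy, the SMD (solvation model based on density) continuum model of acetonitrile in place of the gas phase moves the barrier, counted from the separated molecules, by 0.7 kcal/mol: the two values count as about the same.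

Where does the step lead? The path shows a -18.3 kcal/mol reaction energy in electronic energy between the minima at the two ends of the path at B3LYP-D3(BJ)/def2-SVP in the gas phase. It also shows a -22.7 kcal/mol reaction energy in electronic energy between the minima at the two ends of the path at ωB97M-V/def2-TZVP//B3LYP-D3(BJ)/def2-SVP in the gas phase. The step has a -30.3 kcal/mol reaction energy in electronic energy between the separate, relaxed molecules of the two sides at ωB97M-V/def2-TZVP//B3LYP-D3(BJ)/def2-SVP in the gas phase. The blind forecast of -27.0 kcal/mol for the reaction energy in electronic energy between the separate, relaxed molecules of the two sides at ωB97M-V/def2-TZVP//B3LYP-D3(BJ)/def2-SVP in the gas phase came out 3.3 kcal/mol too high.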